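`N#CCC(=O)[N:8]1[CH:6]=[CH:4][CH2:5]1`

N8 is the ring atom that carries a substituent, an acyl group: its carbonyl carbon is bonded directly to N8, and the next carbon, a methylene carbon, bears the cyano group. The ring has four atoms: N8, C6, C4 and C5. C6 sits next to N8 and shares the ring double bond with C4. C5, a second methylene carbon, is bonded to both C4 and N8. The step as drawn is `N#CCC(=O)[N:8]1[CH:6]=[CH:4][CH2:5]1>>N#CCC(=O)/[N:8]=[CH:6]/[CH:4]=[CH2:5]`. As drawn, from left to right, this step is a ring opening of N-acyl-2-azetines to N-acyl-1-azadienes.

Read across the arrow, N8-C5 breaks and the ring is lost. N8-C6 rises to a double bond. C4-C5 rises to a double bond, and C5 becomes a methylene end of the chain. C6-C4 drops to a single bond. The acyl group stays on N8 on both sides, and the cyano group keeps its place on the methylene carbon next to the carbonyl carbon. The four-membered ring thus becomes a chain in which N8, C6, C4 and C5 stand in a row.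

Two conventions apply to the numbers that come. Unless something else is named, barriers are counted from the minimum at the reactant end of the path and given in electronic energy, in the gas phase, at B3LYP-D3(BJ)/def2-SVP. Throughout, by bond order is meant the Wiberg bond order in the IAO basis, by charge the IAO charge.

The atoms to look at along the path are N8 and C5. At 27% of the stretch of the path in which the bonds change, the electronic energy at B3LYP-D3(BJ)/def2-SVP in the gas phase is 19.4 kcal/mol above the minimum at the reactant end of the path, with N8-C5 at 1.81 Å (bond order 0.82). Where does the transition state lie? The transition state comes at 59% of the stretch of the path in which the bonds change. How long is N8-C5 at that place, and what is its bond order? At 59% of the stretch of the path in which the bonds change, the electronic energy at B3LYP-D3(BJ)/def2-SVP in the gas phase is 31.8 kcal/mol above the minimum at the reactant end of the path, with N8-C5 at 2.06 Å (bond order 0.54). How high is the saddle point? The calculation puts the step at a barrier of 31.8 kcal/mol above the minimum at the reactant end of the path, in electronic energy at B3LYP-D3(BJ)/def2-SVP in the gas phase. Beside it stands a barrier of 34.0 kcal/mol above the minimum at the reactant end of the path, in electronic energy at ωB97M-V/def2-TZVP//B3LYP-D3(BJ)/def2-SVP in the gas phase. How far has the breaking bond come on its way at the transition state? Early or late is judged here by the bond order: the breaking bond has come 49% of its way at the transition state (early under 40%, late over 60%), which makes it central; the place on the way, in per cent of the stretch, is a second measure. At which place on the path does N8-C5 reach half of its change? N8-C5 reaches half of its change at 60% of the stretch of the path in which the bonds change. Along the path the bonds change in one stage.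

Beyond the transition state, N8 and C5 are again the atoms to look at. At 75% of the stretch of the path in which the bonds change, the electronic energy at B3LYP-D3(BJ)/def2-SVP in the gas phase is 28.2 kcal/mol above the minimum at the reactant end of the path, with N8-C5 at 2.18 Å (bond order 0.33). The path goes on beyond the point at 75% of that stretch: the energy there is still 38.2 kcal/mol above the minimum at the product end of the path. The calculation gives a -10.0 kcal/mol reaction energy between the minima at the two ends of the path, in electronic energy at B3LYP-D3(BJ)/def2-SVP in the gas phase.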